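In `C[CH:5]=[N+:1]=[N-:4].CC[C:2](C)=[S:3]>>CC[C@@:2]1(C)[N:4]=[N:1][C@H:5](C)[S:3]1`, two bonds have to be made: C5-S3 forms and N4-C2 forms. C5-N1 drops to a single bond, and S3-C2 drops to a single bond. As drawn, from left to right, this step is a 1,3-dipolar cycloaddition of a diazo compound to a thiocarbonyl group. The left-hand molecule, `C[CH:5]=[N+:1]=[N-:4]`, is an open chain linked in the order C5, N1, N4, with a formal positive charge on N1 and a formal negative charge on N4. C5 carries a methyl group and a hydrogen. The right-hand molecule, `CC[C:2](C)=[S:3]`, has its sulfur atom S3 doubly bonded to C2, and C2 carries a methyl group and an ethyl group. The product, `CC[C@@:2]1(C)[N:4]=[N:1][C@H:5](C)[S:3]1`, is a single molecule with a ring of five atoms, linked in the order S3, C2, N4, N1, C5 and back to S3. The two formal charges of the left-hand molecule are gone on the product side. C2 and C5 are both stereocentres in the product as drawn. The class is one in which two molecules become one; for both reaction energies the reactant side's energy is taken off the product side's: a difference between the separate, relaxed molecules of the two sides; the level is B3LYP-D3(BJ)/def2-SVP in the gas phase, for geometries and harmonic frequencies too. A correction of +4.4 kcal/mol leads from this step's reaction energy of -33.5 kcal/mol in electronic energy to -29.1 kcal/mol with zero-point energy. Zero-point energy is what vibrations hold even at absolute zero; where two molecules join, part of their translation and rotation turns into new vibrations, which add to the product side's zero-point energy. For the 22,029 computed steps of whatever class in which two molecules become one, the largest with 28 non-hydrogen atoms, the median of the corrections is +4.5 kcal/mol and four in five fall between +3.4 kcal/mol and +5.6 kcal/mol; a step of an unknown class can go by this: add 4.5 kcal/mol to its electronic reaction energy, give or take 1.1 kcal/mol. That margin comes from the classes counted, most of them cycloadditions, and holds less often outside them. Narrowed to this class (71 counted steps) the median correction is +4.0 kcal/mol and four in five fall between +3.4 kcal/mol and +4.7 kcal/mol; this step lies inside that range. With the class known, add 4.0 kcal/mol to a further step's electronic reaction energy to get the one with zero-point energy, with a margin of 0.7 kcal/mol, as far as that range reaches from the median; a margin here is on the correction alone, not on the reaction energy's own accuracy. On this step, by the count of molecules alone, -33.5 kcal/mol plus 4.5 kcal/mol gives -29.0 kcal/mol, 0.1 kcal/mol from the computed -29.1 kcal/mol: inside the count's margin of 1.1 kcal/mol. The class's rule, worked likewise: -33.5 kcal/mol plus 4.0 kcal/mol gives -29.5 kcal/mol, 0.4 kcal/mol from the computed -29.1 kcal/mol, inside the class's margin of 0.7 kcal/mol; on this step the rule by the count of molecules is the closer of the two.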